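`C[C:4]([N:2]=[C:6]=O)=[C:5](C)C`

The bonds to make and rework are C5-C6, C4-C5, C4-N2 and N2-C6, in the reaction `C[C:4]([N:2]=[C:6]=O)=[C:5](C)C>>C[C:4]1=[N:2][C:6](=O)[C:5]1(C)C`. A carbon-carbon bond forms, a carbon-nitrogen single bond becomes a double bond, a carbon-carbon double bond becomes a single bond and a carbon-nitrogen double bond becomes a single bond: this step and the other members of its class, steps that start from one molecule, taken from a public data set and computed anew, share this pattern of bonds. The sorting looks at the changing bonds and at which of them share an atom, at nothing beyond in the molecule; the members hold up to 10 non-hydrogen atoms. The starting material is an open-chain alkenyl isocyanate with eight non-hydrogen atoms. C4 carries one methyl group and N2, and a double bond ties it to C5, which carries two methyl groups. N2 is double-bonded to C6, and C6 is double-bonded to the only oxygen, which makes the isocyanate unit attached through its nitrogen to C4. C5-C6 forms, joining the isocyanate carbon to the alkene carbon with the two methyl groups. C4-C5 drops to a single bond, C4-N2 rises to a double bond, and N2-C6 drops to a single bond. The product is a four-membered ring made of C4, N2, C6 and C5: C4 now bears its methyl group and a double bond to N2, C5 is a quaternary ring carbon with its two methyl groups, and C6 is a ring carbonyl carbon between N2 and C5. B3LYP-D3(BJ)/def2-SVP, gas phase, for energies, geometries and harmonic frequencies alike; in this class one molecule passes through the saddle point, and both barriers count from the minimum at the reactant end of the path. At absolute zero the vibrations still hold energy, the zero-point energy; its change up to the saddle point corrects the electronic barrier. For this step the calculation gives 45.6 kcal/mol in electronic energy and 44.4 kcal/mol with zero-point energy: its correction is -1.2 kcal/mol. In the 190 steps counted for this class the median correction is -0.9 kcal/mol, four in five from -1.7 kcal/mol to -0.4 kcal/mol; this step's correction lies inside that range. The rule to carry over: electronic barrier less 0.9 kcal/mol gives the barrier with zero-point energy, within 0.8 kcal/mol for at least four in five counted steps. 45.6 kcal/mol less 0.9 kcal/mol leaves 44.7 kcal/mol; computed: 44.4 kcal/mol; the gap, 0.3 kcal/mol, lies inside the margin.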